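The bonds that have to be made and broken carry their atom labels in the reaction `Cc1ccc(C[CH2:1][C:8](=O)[CH:5]=[N+:4]=[N-:3])cc1>>Cc1ccc(C[CH2:1][CH:5]=[C:8]=O)cc1.[N:4]#[N:3]`. The step drawn here, read from left to right, is a Wolff rearrangement. On the left stands one molecule, the diazoketone `Cc1ccc(C[CH2:1][C:8](=O)[CH:5]=[N+:4]=[N-:3])cc1`: a chain of two methylene carbons joins a para-methylphenyl ring to the carbonyl carbon C8, and C8 is bonded to the diazo carbon C5. C5 bears one hydrogen, and the diazo group runs on from it through N4, with a formal positive charge, to N3, with a formal negative charge. On the right stand two molecules: the ketene `Cc1ccc(C[CH2:1][CH:5]=[C:8]=O)cc1` and dinitrogen `[N:4]#[N:3]`. C1-C5 is the one new bond, joining the methylene carbon C1 to the former diazo carbon. C1-C8 breaks, which takes the chain off the carbonyl carbon. C5-N4 breaks, and N4 departs with N3 as dinitrogen. C8-C5 rises to a double bond, and C8 ends as the central carbon of the ketene. N4-N3 rises to a triple bond, and the product side carries no formal charges. Geometries, harmonic frequencies and energies are all computed at B3LYP-D3(BJ)/def2-SVP in the gas phase; a reaction energy here is the product side's energy less the reactant side's, taken between the separate, relaxed molecules of the two sides; the class is one in which one molecule becomes two. The electronic reaction energy of this step, -21.0 kcal/mol, becomes -23.9 kcal/mol with zero-point energy: the correction amounts to -2.9 kcal/mol. Splitting one molecule into two turns some vibrations into free motion; each vibration holds zero-point energy even at absolute zero, and the product side carries less of that energy. Across all classes, over 8,144 computed steps in which one molecule becomes two (none larger than 24 non-hydrogen atoms), the median of the corrections is -3.8 kcal/mol and four in five fall between -5.0 kcal/mol and -2.4 kcal/mol; for a step whose class is not counted, that gives: electronic reaction energy less 3.8 kcal/mol, margin 1.4 kcal/mol. The 110 steps counted for this class have their median correction at -2.9 kcal/mol, and four in five of the corrections lie between -3.0 kcal/mol and -2.7 kcal/mol; the step told here stands inside that range. To estimate the reaction energy with zero-point energy of a further step of this class, take 2.9 kcal/mol off its electronic reaction energy and allow 0.2 kcal/mol, that range's farthest reach from its median; the two margins come from how far the corrections scatter; the error of the level itself is in neither. On this step the coarser rule gives -24.8 kcal/mol against -23.9 kcal/mol computed: 0.9 kcal/mol apart, inside the coarser rule's margin of 1.4 kcal/mol. With the class's median, -21.0 kcal/mol less 2.9 kcal/mol, the estimate for this step, -23.9 kcal/mol, meets the computed value to the tenth; the nearer estimate is the class's. B3LYP-D3(BJ)/def2-SVP puts this step's electronic reaction energy too high: on the same geometries ωB97M-V/def2-TZVP gives -32.2 kcal/mol.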